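`[c:5]1(ccc(cc1)O)-[n:3]1[c:6]([n:1]c(c1-c1ccccc1)-c1ccc(cc1)O)-[c:8]1[c:7]([Cl:4])cc(c[cH:2]1)O`

The molecule is built on a five-membered imidazole ring in which C6 lies between N1 and N3. The ring carbon beside N1 carries a hydroxyphenyl ring, the ring carbon beside N3 carries a phenyl ring, and N3 is joined to the hydroxyphenyl ring through C5. At C6, a single bond leads to C8 of a chlorinated phenyl ring with a hydroxyl group opposite C8.

`[c:5]1(ccc(cc1)O)-[n:3]1[c:6]([n:1]c(c1-c1ccccc1)-c1ccc(cc1)O)-[c:8]1[c:7]([Cl:4])cc(c[cH:2]1)O`

The moving part is the bond C8-C6, about which this chlorinated ring turns against the imidazole. The step is a rotation about the bond that joins two aromatic rings, through the plane. Of the four atoms beside the axis, C2 bears a hydrogen, C7 bears a chlorine, N1 is bare and N3 bears an aryl ring. Behind both energies and geometries stands the neural network potential OrbMol v2. In the flat form C7 lines up with N1, and C2 with N3.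

The forecaster read the start as strongly twisted: the hydroxyphenyl ring on N3 crowded one side of the bond, and the chlorine added bulk while its lone pairs repelled the lone pair on N1. Conjugation between the rings was thought to favour some flattening, but the forecaster judged that the chlorine would push the twist beyond that of an unhindered neighbour. The forecaster took the flat form in question to be the better of the two possible arrangements, with the chlorine pointing toward the unsubstituted N1 and finding room in the wide outer angles of the five-membered ring. The small hydrogen on C2 was pictured pressing against the ipso carbon of the hydroxyphenyl ring, a contact that ring could ease by turning toward perpendicular. The remaining cost was assigned to that contact, to electrostatic repulsion between the chlorine and N1, and to some angle splaying at C6 and C8. Regained conjugation was thought to repay this only partly, as the hydroxyl donor and the electron-rich imidazole gained little from each other, and a modest barrier was forecast, well below that of the opposite flat form, which forced the chlorine against the aryl group on N3.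

How large is the barrier, and how does the ring turn on the way? The measure is gas-phase electronic energy, from the starting form. The passage costs an 8.4 kcal/mol barrier. A single initial conformer underlies the barrier. On the barrier the forecaster said 6.5 kcal/mol, which is 1.9 kcal/mol too low. The end lies at 0.8 kcal/mol against the start, which counts as level.

The geometry supplies the remaining answers. The angle between the two ring planes moves from about 65° through 3° in the transition structure to about 80°. For the twist at the start the forecast came to 57°, about 8° too narrow. Where C7 passes N1, Cl4···N1 closes to 2.88 Å at the saddle point. At the saddle point, where C2 meets N3, H2···C5 is down to 2.25 Å. The potential imitates ωB97M-V with def2-TZVPD. At the transition state the dihedral angle C7-C8-C6-N3 comes to 177°. The angle C7-C8-C6 passes from 123° at the start to 123° at the transition state and to 122° at the end. The passage with C7 facing N3 was not computed. C8-C6 keeps the value 1.48 Å from start to end.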